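`CCC(=O)[N-:7][N+:8](C)=[CH2:9].CO[C:5]#[CH:2]>>CCC(=O)[N:7]1[N:8](C)[CH2:9][C:5](OC)=[CH:2]1`

`CCC(=O)[N-:7][N+:8](C)=[CH2:9].C[C:5]#[CH:2]>>CCC(=O)[N:7]1[N:8](C)[CH2:9][C:5](C)=[CH:2]1`

Read from left to right, both reactions drawn here are of one class: each is a 1,3-dipolar cycloaddition of an azomethine imine to an alkyne.

The single change between the two structures is the group on C5 of the alkyne: a methoxy group, joined through its oxygen, in the methoxy member, and a methyl group, joined through its carbon, in the methyl member. The other alkyne carbon, C2, carries a hydrogen in both members. The azomethine imine is the same molecule in both reactions: a chain of N7, N8 and C9, with a formal negative charge on N7 and a formal positive charge on N8. N7 carries a propanoyl group; N8 carries a methyl group and a double bond to C9, the methylene end. In both members two bonds form, C9-C5 and N7-C2, and as drawn no bond breaks. C9-N8 drops to a single bond, and C5-C2 goes from a triple bond to a double bond. The changed group sits directly on a reacting atom, C5, which gains a bond to C9. Each product is neutral, with a five-membered ring of three carbon and two nitrogen atoms. The ring runs N7, N8, C9, C5, C2 and closes at N7, with the propanoyl group on N7 and the changed group on C5.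

All barriers here are electronic energies from one level, B3LYP-D3(BJ)/def2-SVP; each structure is the one optimised in the gas phase, with the solvent model added by a single-point calculation; no lower barrier is named where the two lie within 1.0 kcal/mol; both members' barriers are counted from the separated molecules.

In the gas phase one finds a barrier of 8.8 kcal/mol for the methoxy member and of 10.4 kcal/mol for the methyl member; the methoxy member's is the lower by 1.6 kcal/mol.

In a conductor-like polarizable continuum model of acetonitrile the barrier is 11.9 kcal/mol for the methoxy member and 12.6 kcal/mol for the methyl member: 0.7 kcal/mol apart, and so too close to call.

Set against the gas phase, the conductor-like model of acetonitrile moves the methoxy member's barrier by +3.1 kcal/mol and the methyl member's by +2.2 kcal/mol; the gap, the methyl member's barrier less the methoxy member's, goes from +1.6 kcal/mol to +0.7 kcal/mol: a move of 0.9 kcal/mol.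

Across 150 counted pairs of 171 reactions in this class, the sizes of the moves have these medians: 3.3 kcal/mol for a barrier, 0.6 kcal/mol for a gap; for eight of ten gaps the move is 1.2 kcal/mol or less; of the 104 pairs whose gap is called in the gas phase, the order in the conductor-like model of acetonitrile is the same in 83, the reverse in none and too close to call in 21; the class's count takes in this pair too.

If a further pair of this class is in question, take the gap in the gas phase as the estimate of the gap in the conductor-like model of acetonitrile, usually to within 1.2 kcal/mol; a barrier by itself moves by 3.3 kcal/mol in the median, at least twice as far as a gap (0.6 kcal/mol); these numbers leave aside how near the continuum model comes to the truth.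

The gap of this pair moves by 0.9 kcal/mol, which lies within the 1.2 kcal/mol that covers eight cases of ten; the pair's order, called in the gas phase, comes too close to call in the conductor-like model of acetonitrile.

How often such an estimate holds was counted on some computed cases of the class; for further cases it may hold less often.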